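The question is which bonds change when the two molecules of `CC(=O)[N-:6][N+:7](C)=[CH2:2].C/[CH:4]=[CH:5]/C=O>>CC(=O)[N:6]1[N:7](C)[CH2:2][C@H:4](C)[C@H:5]1C=O` react, and what the barrier of that step is. In the left-hand molecule an acetyl group sits on N6, a methyl group sits on N7, and C2 is a methylene end; in the right-hand molecule a methyl group sits on C4 and a formyl group on C5. As drawn, from left to right, this step is a 1,3-dipolar cycloaddition of an azomethine imine to an alkene. The azomethine imine is a chain of three atoms, N6, N7 and C2. N6 carries the formal negative charge, N7 carries the formal positive charge, and N7 is double-bonded to C2. The alkene has its double bond between C4 and C5, each of which bears one hydrogen, and the methyl group and the formyl group stand trans across that bond. The carbon-oxygen double bond of the formyl group stands next to C5, and that of the acetyl group next to N6. Two bonds form, joining the ends of the chain to the ends of the alkene: C2-C4 forms between the methylene end and the methyl-bearing carbon, and N6-C5 forms between the acetylated nitrogen and the formyl-bearing carbon. C2-N7 drops to a single bond, and C4-C5 drops to a single bond. The product holds a new five-membered ring of two nitrogens and three carbons, and both formal charges are gone. C4 and C5 are now stereocentres, each still bearing its own group, and C2 is a ring methylene. The saddle point of this step has the endo shape, with the carbonyl of the formyl group s-cis to the C4-C5 double bond. Both barriers are electronic energies in the gas phase, counted from the complex of the two partners, on geometries from B3LYP-D3(BJ)/def2-SVP. Counted from the separated molecules this step's barrier at B3LYP-D3(BJ)/def2-SVP is negative, -0.1 kcal/mol: the two first bind to a complex 10.9 kcal/mol below them, and the saddle point still lies below where they started; so the barriers here count from that complex. One caution: in a basis of this size each partner borrows the other's basis functions once the two are close, which lowers the complex and the transition state by a few kcal/mol against the separated molecules (basis-set superposition). 10.8 kcal/mol at B3LYP-D3(BJ)/def2-SVP, 12.5 kcal/mol at B3LYP-D3(BJ)/def2-TZVP: this step's barrier moves by +1.7 kcal/mol between the two. That move has a median of +2.3 kcal/mol in its class (133 steps computed alike) and runs from +1.6 kcal/mol to +2.9 kcal/mol in eight of ten: this step lies inside that span. A next step of this class computed alike: its barrier at B3LYP-D3(BJ)/def2-SVP plus the class's median, give or take 0.7 kcal/mol, is what to expect at B3LYP-D3(BJ)/def2-TZVP: it held in eight of ten or more of these steps. On this step itself 10.8 kcal/mol with the median added gives 13.1 kcal/mol, 0.6 kcal/mol from the 12.5 kcal/mol at B3LYP-D3(BJ)/def2-TZVP: within that allowance; taken as it is, the barrier at B3LYP-D3(BJ)/def2-SVP misses that at B3LYP-D3(BJ)/def2-TZVP by 1.7 kcal/mol; this step is itself among the 133 steps counted.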